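Start with the bond that turns in this series, the link between a pair of aromatic rings, the axis about which one ring swings against the other. The step, each time, is a rotation around the bond between two aromatic rings, through the plane. I have three molecules on the desk for you, and each carries a bromine at this axis. The energies and structures were taken from OrbMol v2, a neural network potential.

The first is `c1ccc(-c2n[n:4]3c(n[n:3][c:7]3-[c:2]3[c:5]([Br:1])ccc[cH:6]3)s2)cc1`, compound P. Its axis is C2-C7, which runs from a bromophenyl ring to the triazole half of a fused triazole and thiadiazole pair, with a plain phenyl ring out at the far end of the thiadiazole. Of the four atoms beside the axis of compound P, C6 bears a hydrogen, C5 bears a bromine, N3 is bare and N4 belongs to a fused ring. In the flat form of compound P C5 lines up with N3, and C6 with N4.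

Then comes `CCOC(=O)c1[nH][c:14]([Br:12])[c:10](-[c:13]2[c:9]3ccccc3cc[cH:11]2)[c:8]1Br`, compound Q, a pyrrole with an ethyl ester on the carbon beside its ring nitrogen. A naphthalene joins the pyrrole along the axis C10-C13, and its second benzene ring lies on the C9 side. Of the four atoms beside the axis of compound Q, C9 belongs to a fused ring, C11 bears a hydrogen, C14 bears a bromine and C8 bears a bromine. Going through the plane brings C14 of compound Q past C11 and C8 past C9.

The third is `CCOC(=O)c1[nH][c:22]([Br:21])[c:18](-[c:19]2[c:17]3ccccc3[nH][cH:20]2)[c:16]1Br`, compound R, which keeps that pyrrole and its ester but carries an indole in place of the naphthalene. The axis is C18-C19, C20 is bonded to the indole ring nitrogen, and the benzene ring of the indole lies on the C17 side. Of the four atoms beside the axis of compound R, C16 bears a bromine, C22 bears a bromine, C20 bears a hydrogen and C17 belongs to a fused ring. At the top of the barrier C22 of compound R faces C20 and C16 faces C17.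

How do the barriers rank across the three? A single way over the top was computed in each molecule, and others may exist. The figures that come next share one footing. Energies are gas-phase electronic energy, measured from the starting minimum. The profiles give a barrier of 2.4 kcal/mol for compound P and a barrier of 13.2 kcal/mol for compound R. Beside them stands a 28.7 kcal/mol barrier for compound Q. A single starting conformer stands behind each barrier. Put in a line, the three read as follows. From the lowest barrier to the highest the order is compound P, compound R, compound Q. Keep the far ends of each drawing in view as well, the phenyl ring on compound P and the ester on the pyrrole of compound Q and compound R. These molecules differ in more than the groups next to the axis.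

How far does each pair of rings turn on the way over? At the top of the barrier the angle between the two ring planes of compound P comes to 1°; it is about 50° in the starting form and about 55° in the final form. The angle between the two ring planes of compound Q is about 70° in the starting form, 12° at the top of the barrier and about 70° in the final form. In the starting form the twist of one ring against the other of compound R is about 60°, at the top of the barrier 0°, in the final form about 60°.

How near do the atoms come as they pass? On the edge where C5 of compound P faces N3, the closest contact at the top of the barrier is Br1···N3 at 3.02 Å. Where C14 of compound Q passes C11, the nearest approach is Br12···H11 at 2.41 Å. At the top of the barrier, where C22 of compound R meets C20, Br21···H20 is down to 2.45 Å.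

Each profile ends on a form drawn like its start, and the energy of that end is worth a look too. The end of compound P lies at 0.1 kcal/mol against the start, which counts as level. End minus start of compound Q comes to 0.0 kcal/mol, and the two count as level. End minus start of compound R is 0.0 kcal/mol, too little to call one the lower. A final word on where all these figures come from. The potential imitates ωB97M-V with def2-TZVPD.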